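`COC(=O)[N:3]=[N+:9]=[N-:7].C=CC[CH:4]=[CH2:5]`

I look at the drawing. N3 carries the ester group. N9 sits in the middle of the azide with a formal plus charge, and N7 stands at the end with a formal minus charge. C5 is a methylene end. C4 carries the allyl arm, whose own double bond stays out of the drawn change. Here is the step: `COC(=O)[N:3]=[N+:9]=[N-:7].C=CC[CH:4]=[CH2:5]>>C=CC[C@@H:4]1[N:7]=[N:9][N:3](C(=O)OC)[CH2:5]1`. The step drawn here, read from left to right, is a 1,3-dipolar cycloaddition of an azide to an alkene.

Now I read the bonds. N3-C5 forms. N7-C4 forms. C4-C5 drops to a single bond, and N3-N9 drops to a single bond. The product holds a five-membered ring.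

So what is the barrier of this step? How high does it stand in bare electronic energy? Where does each further kind of energy place it? What do other levels make of the same geometries? And what does the medium do?

Before any energy, I fix the convention. The level is ωB97M-V/def2-TZVP//B3LYP-D3(BJ)/def2-SVP in the gas phase and the energies are given in electronic energy, unless something else is named; a barrier is counted from the separated molecules. I start with the bare number. The calculation gives a 19.9 kcal/mol barrier in electronic energy above the separated molecules at ωB97M-V/def2-TZVP//B3LYP-D3(BJ)/def2-SVP in the gas phase. I take that as my baseline and go through the kinds of energy in turn.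

Zero-point energy comes in, and I write down a 21.1 kcal/mol barrier in electronic energy with zero-point energy above the separated molecules at ωB97M-V/def2-TZVP//B3LYP-D3(BJ)/def2-SVP in the gas phase. Enthalpy is the next kind, with a 20.6 kcal/mol barrier in enthalpy above the separated molecules at ωB97M-V/def2-TZVP//B3LYP-D3(BJ)/def2-SVP in the gas phase. Then comes free energy, and here I note a 32.8 kcal/mol barrier in free energy (harmonic, 1 atm) above the separated molecules at ωB97M-V/def2-TZVP//B3LYP-D3(BJ)/def2-SVP in the gas phase.

One treatment needs a word. The treatment of low modes after Grimme places the entropy of each vibration between that of a harmonic oscillator and that of a free rotor, the softer the vibration the closer to the rotor, while zero-point energy and enthalpy stay harmonic. With that treatment I have a 33.9 kcal/mol barrier in free energy (low modes after Grimme, 1 atm) above the separated molecules at ωB97M-V/def2-TZVP//B3LYP-D3(BJ)/def2-SVP in the gas phase.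

The standard state is the remaining switch. The harmonic route ends at a 30.9 kcal/mol barrier in free energy (harmonic, 1 M) above the separated molecules at ωB97M-V/def2-TZVP//B3LYP-D3(BJ)/def2-SVP in the gas phase. The route after Grimme ends at a 32.0 kcal/mol barrier in free energy (low modes after Grimme, 1 M) above the separated molecules at ωB97M-V/def2-TZVP//B3LYP-D3(BJ)/def2-SVP in the gas phase.

Now I keep the geometries fixed and swap the level. Side by side, the barrier in electronic energy above the separated molecules in the gas phase, always with the saddle point and the minima on both sides as optimised at B3LYP-D3(BJ)/def2-SVP, comes to 12.4 kcal/mol at B3LYP-D3(BJ)/def2-SVP, 11.0 kcal/mol at B3LYP-D3(BJ)/6-31G(d), 16.7 kcal/mol at M06-2X/6-31G(d), 12.6 kcal/mol at PBE0-D3(BJ)/def2-SVP and 19.9 kcal/mol at ωB97M-V/def2-TZVP. I take the pairs one at a time. To begin, set against B3LYP-D3(BJ)/def2-SVP, B3LYP-D3(BJ)/6-31G(d)//B3LYP-D3(BJ)/def2-SVP lowers the barrier, counted from the separated molecules, by 1.4 kcal/mol, both in electronic energy in the gas phase. Next, set against B3LYP-D3(BJ)/def2-SVP, M06-2X/6-31G(d)//B3LYP-D3(BJ)/def2-SVP raises the barrier, counted from the separated molecules, by 4.3 kcal/mol, both in electronic energy in the gas phase. Then, set against B3LYP-D3(BJ)/def2-SVP, PBE0-D3(BJ)/def2-SVP//B3LYP-D3(BJ)/def2-SVP moves the barrier, counted from the separated molecules, by 0.2 kcal/mol, which counts as about the same, both in electronic energy in the gas phase.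

The medium comes last. Four shifts remain. To begin, going from the gas phase to a conductor-like polarizable continuum model of acetonitrile at B3LYP-D3(BJ)/def2-SVP, in electronic energy, moves the barrier, counted from the separated molecules, by 0.9 kcal/mol, which counts as about the same. Next, going from the gas phase to the SMD (solvation model based on density) continuum model of acetonitrile at B3LYP-D3(BJ)/def2-SVP, in electronic energy, moves the barrier, counted from the separated molecules, by 0.8 kcal/mol, which counts as about the same. Then, going from the gas phase to a conductor-like polarizable continuum model of toluene at B3LYP-D3(BJ)/def2-SVP, in electronic energy, moves the barrier, counted from the separated molecules, by 0.6 kcal/mol, which counts as about the same. Finally, going from the gas phase to the SMD (solvation model based on density) continuum model of toluene at B3LYP-D3(BJ)/def2-SVP, in electronic energy, lowers the barrier, counted from the separated molecules, by 1.1 kcal/mol.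

That leaves the destination, the ring itself. The step has a -24.3 kcal/mol reaction energy in electronic energy between the minima at the two ends of the path at B3LYP-D3(BJ)/def2-SVP in the gas phase. It also has a -27.7 kcal/mol reaction energy in electronic energy between the minima at the two ends of the path at ωB97M-V/def2-TZVP//B3LYP-D3(BJ)/def2-SVP in the gas phase.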